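`COC(=O)[CH:5]=[N+:4]=[N-:6].c1cc(C[C:9]#[CH:1])co1>>COC(=O)[C@@H:5]1[N:4]=[N:6][CH:1]=[C:9]1Cc1ccoc1`

`[CH2:5]=[N+:4]=[N-:6].c1cc(C[C:9]#[CH:1])co1>>c1cc(C[C:9]2=[CH:1][N:6]=[N:4][CH2:5]2)co1`

The two reactions shown share their class: either one, taken from left to right as drawn, is a 1,3-dipolar cycloaddition of a diazo compound to an alkyne.

Both reactions have the same alkyne on the left-hand side: its triple bond joins C9 to the terminal carbon C1, which bears one hydrogen, and C9 carries a methylene link to a furan ring. Beside it stands a diazo compound with the chain C5, N4, N6, in which N4 bears a formal positive charge and the end atom N6 a formal negative charge. The right-hand side of each reaction is one molecule with a ring of five atoms, running C5, N4, N6, C1, C9 and back to C5. Two bonds are new on that side: C5-C9 forms and N6-C1 forms. No connection between atoms is gone. C5-N4, double on the left, drops to a single bond, and C9-C1, triple on the left, is a double bond on the right; the formal charges on N4 and N6 are gone. The one group that differs stands on C5: a methoxycarbonyl group in the methoxycarbonyl member, a hydrogen in the hydrogen member, in each case beside a second hydrogen. It sits directly on an atom whose bonds change, on both sides: on the left on the diazo carbon, on the right on the ring carbon bonded to N4 and C9.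

The structures of reactants and products were optimised once, at B3LYP-D3(BJ)/def2-SVP, and their harmonic frequencies come from that level too; which member has the lower, that is the more negative, reaction energy is said only for differences above 1.0 kcal/mol; both reaction energies are defined alike: the difference between the separate, relaxed molecules of the two sides, with the left-hand side subtracted; the four reaction energies are computed at B3LYP-D3(BJ)/def2-SVP for the gas phase; free energy is meant at 298.15 K, with each molecule as an ideal gas at 1 atm; a product that is one molecule has less free motion than the two reactants had, and only the free energy counts that loss of entropy. In electronic energy the reaction energy of the methoxycarbonyl member is -48.1 kcal/mol and that of the hydrogen member -55.7 kcal/mol: a difference of 7.6 kcal/mol, and the hydrogen member lies lower. The methoxycarbonyl member has a reaction energy of -30.5 kcal/mol in free energy, the hydrogen member one of -38.1 kcal/mol; the two differ by 7.6 kcal/mol, with the hydrogen member the lower. Subtracting the methoxycarbonyl member's reaction energy from the hydrogen member's gives the energy of a formal exchange: the hydrogen member's reaction forwards, the methoxycarbonyl member's backwards. The shifts from electronic energy to free energy are +17.6 kcal/mol (the methoxycarbonyl member) and +17.6 kcal/mol (the hydrogen member): the difference stays at -7.6 kcal/mol, the same to the tenth. For this class the count runs over 329 pairs, which draw on 315 reactions: this change of the kind of energy shifts a reaction energy by 17.5 kcal/mol and the difference within a pair by 0.5 kcal/mol, median sizes; in eight pairs out of ten the difference changes by at most 1.3 kcal/mol; of 261 pairs with a lower member in electronic energy, that member is still the lower in free energy in 231, the other one in none, and the call is too close in 30; this pair is part of that count. If a further pair from the class is to be judged, the difference in electronic energy is kept as the estimate in free energy, with 1.3 kcal/mol either way covering eight cases out of ten; in 231 of the 261 ranked pairs the lower member stays the same; for a single reaction energy the median shift is 17.5 kcal/mol, two times the difference's 0.5 kcal/mol or more; whether the harmonic treatment is right in itself, these counts do not say. The rule holds exactly here: the difference is the same to the tenth at both settings; the ranking is the same both times: the hydrogen member lies lower in electronic energy and in free energy.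

How often such an estimate holds was counted on some computed cases of the class; for further cases it may hold less often.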